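`[H]/N=[CH:8]/[C:6](O)=[CH:5]\C`

Hydrogen shift, notes for later. As drawn, the hydroxyl group sits on C6, the methyl group and one hydrogen on C5, and H8 and an imine nitrogen carrying its own hydrogen on C8: `[H]/N=[CH:8]/[C:6](O)=[CH:5]\C>>C[CH2:5][C:6](O)=[C:8]=N`. The steps classed with this one are steps that start from one molecule, taken from a public data set and computed anew; they share one pattern of bonds with it: a carbon-hydrogen bond forms, a carbon-hydrogen bond breaks, a carbon-carbon single bond becomes a double bond and a carbon-carbon double bond becomes a single bond. The class takes in which changing bonds share an atom and leaves out all else in a structure; in size the members go up to 8 non-hydrogen atoms.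

The reactant is one neutral open chain of six non-hydrogen atoms, four carbons long, with the nitrogen at one end and the methyl carbon at the other. It is an enol on one side and an imine on the other, its two double bonds joined through the single bond C6-C8. C8 bears H8, the nitrogen and C6. H8 passes from C8 to C5, the carbon two bonds away along the chain: C5-H8 forms and C8-H8 breaks. C6-C8 rises to a double bond and C6-C5 drops to a single bond. At the saddle point the reacting atoms H8, C5, C6 and C8 form a ring of four atoms. The product is a ketenimine: C8 now bears no hydrogen and has a double bond on each side, and C5 now bears two hydrogens and the methyl group, an ethyl group on C6.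

Barriers from the minimum at the reactant end of the path, in electronic energy, in the gas phase, on geometries optimised at B3LYP-D3(BJ)/def2-SVP. Between B3LYP/def2-SVP and B3LYP-D3(BJ)/def2-SVP this step's barrier moves by +0.1 kcal/mol: from 79.3 kcal/mol to 79.4 kcal/mol. Over 194 steps of the class, computed alike, that change has a median of -0.1 kcal/mol; its middle eight tenths run from -0.6 kcal/mol to +0.3 kcal/mol: this step lies inside that span. A small median move, -0.1 kcal/mol: the allowance is what to mind; the barrier at B3LYP-D3(BJ)/def2-SVP of a next step computed alike is estimated by its barrier at B3LYP/def2-SVP with the class's median added, give or take 0.5 kcal/mol: of the steps counted, eight of ten or more bear that out. 0.1 kcal/mol is this step's miss with nothing added, 0.2 kcal/mol its miss with the median added (79.3 kcal/mol gives 79.2 kcal/mol, against 79.4 kcal/mol at B3LYP-D3(BJ)/def2-SVP); the second is within the allowance; on this step the median added makes the miss larger, not smaller. This step is itself among the 194 steps counted.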